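The job in `COC(=O)[c:4]1[n:7][n:2][cH:9][n:1][n:11]1.c1ccc([C:10]#[CH:6])nc1>>COC(=O)[C@:4]12[N:7]=[N:2][C@H:9]([N:1]=[N:11]1)[C:10](c1ccccn1)=[CH:6]2` is to make two new bonds, C4-C6 and C9-C10, and the drawing breaks none. As drawn, from left to right, this step is a Diels-Alder reaction of an azine with an alkyne. The azine is `COC(=O)[c:4]1[n:7][n:2][cH:9][n:1][n:11]1`, a tetrazine: a six-membered ring of two carbons and four nitrogens, running C4, N7, N2, C9, N1, N11. C4 carries a methyl ester group and C9 carries a hydrogen, and these two carbons stand opposite each other across the ring. The alkyne is `[CH:6]#[C:10]c1ccccn1`. Its inner carbon C10 carries a pyridine ring, attached through the ring carbon next to the pyridine nitrogen, and its terminal carbon C6 carries a hydrogen. The pairing as drawn joins the terminal carbon C6 to the ester-bearing C4, and the pyridine-bearing C10 to C9, the ring carbon with the hydrogen. C6-C10 is triple in the alkyne and double in the product, `COC(=O)[C@:4]12[CH:6]=[C:10](c3ccccn3)[C@H:9]([N:2]=[N:7]1)[N:1]=[N:11]2`. In the former ring, C4-N7, C4-N11, N1-C9 and N2-C9 each drop to a single bond, and N7-N2 and N11-N1 each rise to a double bond. C4 and C9 are the two bridgeheads of the product, each with four single bonds, and three bridges of two atoms each link them. Every barrier here is an electronic energy at B3LYP-D3(BJ)/def2-SVP; as its zero a barrier has the separated molecules; the geometries are those optimised in the gas phase, and a solvent model enters by single-point energies on them. For this step a barrier of 13.4 kcal/mol in a conductor-like polarizable continuum model of acetonitrile stands beside one of 15.5 kcal/mol in the SMD (solvation model based on density) continuum model of acetonitrile; that makes a shift of +2.1 kcal/mol. Across the 57 steps counted in this class, the median shift of the barrier is +2.0 kcal/mol; eight of ten lie between +1.4 kcal/mol and +2.5 kcal/mol; this step, itself counted, lies within that span. With a further step of the class in view, the barrier in the conductor-like model of acetonitrile plus 2.0 kcal/mol serves as the estimate of the one in the SMD model of acetonitrile, plus or minus 0.6 kcal/mol, the span's greatest distance from the median; the margin is on the shift alone, not on how true either model is. Worked through for this step, 13.4 kcal/mol plus 2.0 kcal/mol equals 15.4 kcal/mol; in the SMD model of acetonitrile the calculation finds 15.5 kcal/mol, a distance of 0.1 kcal/mol, inside the margin; without the 2.0 kcal/mol of the rule the gap is 2.1 kcal/mol.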